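I look at the groups on the reacting atoms in `C1C[N+:8]([O-:6])=[CH:3]C1.C[C:5](C=O)=[CH2:1]>>C[C@:5]1(C=O)[O:6][N:8]2CCC[C@H:3]2[CH2:1]1`. C5 carries a methyl group and a formyl group. C1 is a bare methylene end, joined to C5 by the double bond. C3 sits in a five-membered ring and is double-bonded to N8. N8 carries O6, which has the negative formal charge.

The step drawn here, read from left to right, is a 1,3-dipolar cycloaddition of a nitrone to an alkene.

Now the bonds. C3-C1 forms. O6-C5 forms. C3-N8 drops to a single bond, and C1-C5 drops to a single bond too. The new ring runs through O6, N8, C3, C1 and C5. C5 ends up as a quaternary carbon, bonded to the methyl group, the formyl group, O6 and C1.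

What should the climb cost? The forecaster reasoned that the five-membered ring would hold the carbon-nitrogen-oxygen unit in the needed geometry. It expected that to make the nitrone reactive. It reasoned that building the quaternary carbon at C5 should push the barrier up.

And the end of the path? The forecaster reasoned that two pi bonds would become two sigma bonds. It expected a negative reaction energy from that exchange. It thought the load at C5 would trim the gain.

Now I fix my terms, and here the level is ωB97M-V/def2-TZVP//B3LYP-D3(BJ)/def2-SVP in the gas phase, energies are told in electronic energy and a barrier is measured from the separated molecules, save where something else is named.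

I start from the bare number, and the calculation gives an 8.2 kcal/mol barrier above the separated molecules, in electronic energy at ωB97M-V/def2-TZVP//B3LYP-D3(BJ)/def2-SVP in the gas phase. On the height of this climb, the blind forecast of 14.0 kcal/mol for the barrier in electronic energy above the separated molecules at ωB97M-V/def2-TZVP//B3LYP-D3(BJ)/def2-SVP in the gas phase lies 5.8 kcal/mol over the calculated value.

Next I put in the zero-point energy, and I have a 9.7 kcal/mol barrier above the separated molecules, in electronic energy with zero-point energy at ωB97M-V/def2-TZVP//B3LYP-D3(BJ)/def2-SVP in the gas phase.

The enthalpy of activation is the heat content of the saddle point minus that of the separated molecules, with vibrational and thermal motion counted in. Moving to it, I get a 9.1 kcal/mol barrier above the separated molecules, in enthalpy at ωB97M-V/def2-TZVP//B3LYP-D3(BJ)/def2-SVP in the gas phase.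

Free energy is my next stop, and there I find a 22.6 kcal/mol barrier above the separated molecules, in free energy (harmonic, 1 atm) at ωB97M-V/def2-TZVP//B3LYP-D3(BJ)/def2-SVP in the gas phase. I commit to the Grimme treatment of the low modes and arrive at a 23.0 kcal/mol barrier above the separated molecules, in free energy (low modes after Grimme, 1 atm) at ωB97M-V/def2-TZVP//B3LYP-D3(BJ)/def2-SVP in the gas phase.

The standard state comes last. The harmonic treatment gives a 20.7 kcal/mol barrier above the separated molecules, in free energy (harmonic, 1 M) at ωB97M-V/def2-TZVP//B3LYP-D3(BJ)/def2-SVP in the gas phase. The Grimme treatment ends on a 21.1 kcal/mol barrier above the separated molecules, in free energy (low modes after Grimme, 1 M) at ωB97M-V/def2-TZVP//B3LYP-D3(BJ)/def2-SVP in the gas phase.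

Now I follow the step to its end. The two sides show a -30.3 kcal/mol reaction energy between the separate, relaxed molecules of the two sides, in electronic energy at ωB97M-V/def2-TZVP//B3LYP-D3(BJ)/def2-SVP in the gas phase. The blind forecast of -25.0 kcal/mol for the reaction energy in electronic energy between the separate, relaxed molecules of the two sides at ωB97M-V/def2-TZVP//B3LYP-D3(BJ)/def2-SVP in the gas phase lies 5.3 kcal/mol over the calculated value. The path has a -22.2 kcal/mol reaction energy between the minima at the two ends of the path, in electronic energy at ωB97M-V/def2-TZVP//B3LYP-D3(BJ)/def2-SVP in the gas phase. I also note a -14.6 kcal/mol reaction energy between the minima at the two ends of the path, in electronic energy at B3LYP-D3(BJ)/def2-SVP in the gas phase.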